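The bonds to be made and broken are named by the atom labels of the reaction as drawn, `C[CH2:3]C[C@H:8](C)[O:2]N>>C[C@@H:3]1C[C@@H:8]1C.N[OH:2]`. This step is classed by the bonds that change in it: a carbon-carbon bond forms, a hydrogen-oxygen bond forms, a carbon-hydrogen bond breaks and a carbon-oxygen bond breaks; the other members are steps that start from one molecule, taken from two public data sets and computed anew, that share this pattern. The sorting looks at the changing bonds and at which of them share an atom, at nothing beyond in the molecule; the members hold up to 10 non-hydrogen atoms. The reactant, `C[CH2:3]C[C@H:8](C)[O:2]N`, is an open chain of five carbons with an oxygen on the second carbon, and that oxygen, O2, also carries an amino group. The second carbon of the chain is C8, a stereocentre as drawn, and it bears a methyl group, one hydrogen, O2 and a methylene carbon. That methylene carbon links C8 to C3. C3 is a methylene carbon too, bearing a methyl group and two hydrogens, one of which is H3. H3 passes from C3 to O2: the C3-H3 bond breaks and the O2-H3 bond forms. The C8-O2 bond breaks, and the C8-C3 bond forms between the two carbons. At the saddle point the reacting atoms C3, H3, O2 and C8 form a ring of four atoms. The new carbon-carbon bond closes a ring of three carbons in `C[C@@H:3]1C[C@@H:8]1C`, where C3 and C8 each bear a methyl group and one hydrogen. The other product, `N[OH:2]`, is hydroxylamine, in which O2 bears the former H3. The geometries come from B3LYP-D3(BJ)/def2-SVP; the barriers, electronic energies in the gas phase, count from the minimum at the reactant end of the path. Between B3LYP/def2-SVP and B3LYP-D3(BJ)/def2-SVP this step's barrier moves by -0.5 kcal/mol: from 84.5 kcal/mol to 84.0 kcal/mol. In its class, 37 steps computed alike, the same change comes to -0.8 kcal/mol in the median and to between -1.6 kcal/mol and -0.3 kcal/mol in eight of ten: this step lies inside that span. The barrier at B3LYP/def2-SVP with the class's median added came within 0.8 kcal/mol of the barrier at B3LYP-D3(BJ)/def2-SVP in eight of ten or more of these steps: allow for as much on a next step of the class. This step's own barriers, 84.5 kcal/mol at B3LYP/def2-SVP and 84.0 kcal/mol at B3LYP-D3(BJ)/def2-SVP, differ by 0.5 kcal/mol; the class's median added gives a sum of 83.7 kcal/mol, 0.3 kcal/mol away: within the allowance. This step is itself among the 37 steps counted.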